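Bonds to track, by label, in `[H]/[N:1]=[C:9](N)\[C:3](C)=[CH:8]\C>>C[CH:8]1[NH:1][C:9](N)=[C:3]1C`: C8-N1, C3-C8, C9-C3 and C9-N1. The steps of its class are taken from two public data sets and computed anew: those in which the same pattern of bonds between the same elements forms, breaks and changes in order.

The reactant is a neutral open chain, with the four reacting atoms linked in the order N1, C9, C3, C8. N1 carries one hydrogen and is double-bonded to C9. C9 carries an amino group, whose nitrogen stands outside the reacting atoms, and is joined by a single bond to C3. C3 carries a methyl group and is double-bonded to C8. C8, the other end of the chain, carries one hydrogen and a second methyl group. The chain therefore has two double bonds, one at each end, linked through C9-C3, and its two end atoms, N1 and C8, share no bond in the reactant.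

Those two end atoms have to be joined: C8-N1 forms. That is the one bond that forms, and no bond breaks outright. The other three bonds change order: C3-C8 drops to a single bond, C9-N1 drops to a single bond, and C9-C3 rises to a double bond. No hydrogen changes its atom, and the amino group and both methyl groups stay where they are drawn. At the saddle point the reacting atoms form a ring of four atoms.

The product is a neutral isomer of the reactant: a four-membered ring with one carbon-carbon double bond in it. N1 now bears its hydrogen and two single bonds within the ring, and C8 is a saturated ring carbon with its hydrogen and methyl group.

Barriers from the minimum at the reactant end of the path, in electronic energy, in the gas phase, on geometries optimised at B3LYP-D3(BJ)/def2-SVP. +0.3 kcal/mol: by so much this step's barrier moves from B3LYP/def2-SVP, 52.8 kcal/mol, to B3LYP-D3(BJ)/def2-SVP, 53.1 kcal/mol. That move has a median of -0.1 kcal/mol in its class (261 steps computed alike) and runs from -0.7 kcal/mol to +0.4 kcal/mol in eight of ten: this step lies inside that span. A small median move, -0.1 kcal/mol: what counts on a next step of this class computed alike is the allowance, 0.6 kcal/mol around the barrier at B3LYP/def2-SVP with the median added: it held in eight of ten or more of these steps. On this step itself 52.8 kcal/mol with the median added gives 52.7 kcal/mol, 0.4 kcal/mol from the 53.1 kcal/mol at B3LYP-D3(BJ)/def2-SVP: within that allowance; taken as it is, the barrier at B3LYP/def2-SVP misses that at B3LYP-D3(BJ)/def2-SVP by 0.3 kcal/mol; this step is itself among the 261 steps counted.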